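`COC(=O)[N-:7]/[N+:3](C)=[N:9]/C.CC(=O)O[CH:8]=[CH2:5]>>COC(=O)[N:7]1[N:3](C)[N:9](C)[C@H:8](OC(C)=O)[CH2:5]1`

`C/[N:9]=[N+:3](\C)[N-:7]C(=O)C(F)(F)F.CC(=O)O[CH:8]=[CH2:5]>>CC(=O)O[C@@H:8]1[N:9](C)[N:3](C)[N:7](C(=O)C(F)(F)F)[CH2:5]1`

Read from left to right, both reactions drawn here are of one class: each is a 1,3-dipolar cycloaddition of an azimine to an alkene.

One change separates the two structures: the group on N7. In the methoxycarbonyl member, N7 carries a carbonyl that ends in a methoxy group; in the trifluoroacetyl member, N7 carries a carbonyl that ends in a trifluoromethyl group. The rest of the azimine is identical, and the alkene is the same molecule in both reactions.

The azimine is a chain of three nitrogens. N9 at one end carries a methyl group and a double bond to N3. N3 in the middle carries a methyl group and the formal positive charge. N7 at the other end carries the formal negative charge and the changed group. The alkene is vinyl acetate: C8 carries the acetoxy group, and C5 is the methylene end.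

Two bonds form in both reactions: N9-C8 forms, and N7-C5 forms. No bond breaks as drawn. N9-N3 drops to a single bond, and C8-C5 drops to a single bond. Note for later: N7 is an atom that takes a new bond, so the changed group sits directly on a reacting atom.

Each product is a saturated five-membered ring of N7, N3, N9, C8 and C5, with no formal charges. Methyl groups sit on N3 and N9, the acetoxy group on C8, and the changed group on N7.

At 1.0 kcal/mol or less a gap counts as too close to call; the level and the medium stay the same throughout: B3LYP-D3(BJ)/def2-SVP, in the gas phase; for either member a barrier is the height above the separated molecules; the geometries come from B3LYP-D3(BJ)/def2-SVP for both kinds of energy, the harmonic frequencies from the same level; the free energies are for 298.15 K, each molecule taken as an ideal gas at 1 atm; at the saddle point the two molecules move as one: of two molecules' translation and rotation only one molecule's is left, and the free energy counts that loss where the electronic energy does not. Each member's transition state is the endo one; the exo paths are not compared here.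

The methoxycarbonyl member's barrier stands at 5.9 kcal/mol and the trifluoroacetyl member's at 6.1 kcal/mol in electronic energy, a gap of 0.2 kcal/mol: too close to call.

The methoxycarbonyl member comes to a barrier of 21.2 kcal/mol in free energy, the trifluoroacetyl member to one of 22.8 kcal/mol; the methoxycarbonyl member's is the lower by 1.6 kcal/mol.

The change from electronic energy to free energy moves the methoxycarbonyl member's barrier by +15.3 kcal/mol and the trifluoroacetyl member's by +16.7 kcal/mol; the trifluoroacetyl member's barrier less the methoxycarbonyl member's makes a gap of +0.2 kcal/mol before the change and of +1.6 kcal/mol after, a move of 1.4 kcal/mol.

Taking the counted pairs of the class together, 189 pairs of 162 reactions, a barrier's move has a median size of 15.6 kcal/mol, a gap's move one of 0.5 kcal/mol, and eight of ten gaps move by no more than 1.0 kcal/mol; among the 117 pairs with a called gap in electronic energy the order is the same in free energy for 98, the other way round for none and too close to call for 19; this pair is one of those counted.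

Should a further pair of this class come up, what the gap is in electronic energy serves as the estimate in free energy, and 1.0 kcal/mol is what eight of ten keep within; a barrier by itself moves by 15.6 kcal/mol in the median, at least twice as far as a gap (0.5 kcal/mol); the 1.0 kcal/mol comes from the spread of the gaps' moves and holds nothing of the error of the harmonic treatment.

The gap of this pair moves by 1.4 kcal/mol, which lies beyond the 1.0 kcal/mol of eight in ten; too close to call in electronic energy, the pair's order is called in free energy: the methoxycarbonyl member has the lower barrier.

How often such an estimate holds was counted on some computed cases of the class; for further cases it may hold less often.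

Outside that comparison, on the same geometries, the more reliable ωB97M-V/def2-TZVP gives electronic barriers of 15.5 kcal/mol for the methoxycarbonyl member and 17.1 kcal/mol for the trifluoroacetyl member. By those values the methoxycarbonyl member has the lower barrier.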